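Bonds to account for in `C1CC1[N+:2](=[CH2:5])[O-:8].CO[C:3](C)=[CH2:4]>>CO[C@:3]1(C)[CH2:5][N:2](C2CC2)[O:8][CH2:4]1`: C5-C3 and O8-C4 are the new ones, C5-N2 drops to a single bond and C3-C4 drops to a single bond. Reading the left side: N2 carries the cyclopropyl group and the formal plus charge, O8 carries the formal minus charge, and C5 is a methylene end double-bonded to N2. On the other molecule, C3 holds the methoxy group and the methyl group, and C4 is a methylene end. Closing both new bonds links C3, C5, N2, O8 and C4 into a five-membered ring, with the cyclopropyl group still on N2 and the methoxy and methyl groups still on C3.

The step drawn here, read from left to right, is a 1,3-dipolar cycloaddition of a nitrone to an alkene.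

Note to self on the saddle point: it is the endo one, reference group methyl, and the reacting atoms form a ring of five atoms there. It and the minima on both sides were optimised at B3LYP-D3(BJ)/def2-SVP, and every other level is a single point on those geometries. Open questions: how far does the barrier differ from one level to the next? Which levels leave it about where it stands, and which do not? And what becomes of the reaction energy across the same levels?

Convention for these notes: the setting, unless another is named: electronic energy, B3LYP-D3(BJ)/def2-SVP, the gas phase, with a barrier measured from the separated molecules.

Shifts come before the barriers. For the other basis set on the same functional, in electronic energy in the gas phase, the change from B3LYP-D3(BJ)/def2-SVP to B3LYP-D3(BJ)/6-31G(d)//B3LYP-D3(BJ)/def2-SVP moves the barrier, counted from the separated molecules, by 0.9 kcal/mol: the two values count as about the same. Next is the second functional, and on its first basis set, in electronic energy in the gas phase, the change from B3LYP-D3(BJ)/def2-SVP to M06-2X/6-31G(d)//B3LYP-D3(BJ)/def2-SVP moves the barrier, counted from the separated molecules, by 1.0 kcal/mol: the two values count as about the same. For the second functional on its other basis set, in electronic energy in the gas phase, the change from B3LYP-D3(BJ)/def2-SVP to M06-2X/def2-TZVP//B3LYP-D3(BJ)/def2-SVP raises the barrier, counted from the separated molecules, by 6.3 kcal/mol. Then the third functional, on the basis set of the geometry's own level: in electronic energy in the gas phase, the change from B3LYP-D3(BJ)/def2-SVP to PBE0-D3(BJ)/def2-SVP//B3LYP-D3(BJ)/def2-SVP lowers the barrier, counted from the separated molecules, by 1.4 kcal/mol. For the third functional on its other basis set, in electronic energy in the gas phase, the change from B3LYP-D3(BJ)/def2-SVP to PBE0-D3(BJ)/def2-TZVP//B3LYP-D3(BJ)/def2-SVP raises the barrier, counted from the separated molecules, by 2.9 kcal/mol.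

Now the barriers themselves, in that same order of levels, for the step that closes the ring: on the geometries optimised at B3LYP-D3(BJ)/def2-SVP, the saddle point's and those of the minima on both sides, the barrier in electronic energy above the separated molecules in the gas phase comes to 18.0 kcal/mol at B3LYP-D3(BJ)/def2-SVP, 17.1 kcal/mol at B3LYP-D3(BJ)/6-31G(d), 19.0 kcal/mol at M06-2X/6-31G(d), 24.3 kcal/mol at M06-2X/def2-TZVP, 16.6 kcal/mol at PBE0-D3(BJ)/def2-SVP and 20.9 kcal/mol at PBE0-D3(BJ)/def2-TZVP.

Reaction energies next, same order again, for the whole way from the two molecules to the ring. The geometry's own level supplies the reference, a reaction energy that comes to -23.2 kcal/mol between the separate, relaxed molecules of the two sides, in electronic energy at B3LYP-D3(BJ)/def2-SVP in the gas phase. The entry for the other basis set on that functional is a reaction energy that comes to -25.5 kcal/mol between the separate, relaxed molecules of the two sides, in electronic energy at B3LYP-D3(BJ)/6-31G(d)//B3LYP-D3(BJ)/def2-SVP in the gas phase. The second functional opens with a reaction energy that comes to -33.2 kcal/mol between the separate, relaxed molecules of the two sides, in electronic energy at M06-2X/6-31G(d)//B3LYP-D3(BJ)/def2-SVP in the gas phase. Its other basis set has a reaction energy that comes to -25.5 kcal/mol between the separate, relaxed molecules of the two sides, in electronic energy at M06-2X/def2-TZVP//B3LYP-D3(BJ)/def2-SVP in the gas phase. The third functional brings a reaction energy that comes to -29.9 kcal/mol between the separate, relaxed molecules of the two sides, in electronic energy at PBE0-D3(BJ)/def2-SVP//B3LYP-D3(BJ)/def2-SVP in the gas phase. The list closes with a reaction energy that comes to -25.1 kcal/mol between the separate, relaxed molecules of the two sides, in electronic energy at PBE0-D3(BJ)/def2-TZVP//B3LYP-D3(BJ)/def2-SVP in the gas phase.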